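Take nothing on trust and start from the drawing: `Cn1cc[n:5]c1.C/C=C/[CH2:9][Cl:4]>>C/C=C/[CH2:9][n+:5]1ccn(C)c1.[Cl-:4]`. The ring of `Cn1cc[n:5]c1` has five atoms, and one of its two nitrogens carries a methyl group. The other ring nitrogen is N5, with no group on it. C9 is a methylene carbon that bears Cl4 and is joined to a carbon-carbon double bond, whose far carbon carries a methyl group. What must change? N5-C9 forms and C9-Cl4 breaks, which leaves a ring cation and a chloride anion. The step drawn here, read from left to right, is a Menshutkin-type alkylation of an azine or azole at nitrogen by an alkyl halide.

From the structures one would expect the carbon-chlorine bond to stretch as the nitrogen-carbon bond forms, in a single stage through one transition state. The forecaster reasoned that the two changes would be coupled, with neither clearly leading. The forecaster argued that the reaction should be close to thermoneutral or modestly downhill, and that this would put the transition state near the middle of the path. The forecaster reasoned that a primary carbon such as C9 should be easy to attack. It judged that the double bond beside C9 should lower the barrier a bit. It argued that charge separation from two neutral partners would keep the barrier from being very low.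

Terms first: unless something else is named, an energy here is an electronic energy at B3LYP-D3(BJ)/ma-def2-SVP (with p functions on hydrogen) in a conductor-like polarizable continuum model of acetonitrile and a barrier is counted from the complex of the two partners; the geometries were optimised in that medium too. By bond order is meant the Wiberg bond order in the IAO basis.

How far is N5 from C9 at the start of the stretch, and how long is C9-Cl4? Once 1% of the stretch of the path in which the bonds change lies behind, the electronic energy at B3LYP-D3(BJ)/ma-def2-SVP (with p functions on hydrogen) in a conductor-like polarizable continuum model of acetonitrile has come to 3.7 kcal/mol above the complex of the two partners; N5-C9 measures 2.78 Å (bond order 0.03), C9-Cl4 measures 1.93 Å (0.84).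

Where does the transition state lie? The transition state lies at 39% of the stretch of the path in which the bonds change. As to its position: the blind forecast that the transition state would be central does not hold: judged by how far the bond changes have come at the transition state, 39% on average (under 40% early, over 60% late), the transition state is early; the per cent of the stretch says where it lies on the way, which is another measure. Which of the two bonds has come further there? C9-Cl4 is further along than N5-C9 at the transition state.

Do N5-C9 and C9-Cl4 change together along the path? The blind forecast that the two bonds would change together along the path does not hold: along the path N5-C9 lags behind C9-Cl4. Where exactly does each bond pass its midpoint? C9-Cl4 has made half of its change by 34% of the stretch of the path in which the bonds change, while N5-C9 has made half of its change by 64% of that stretch. Does the path break into stages? The blind forecast that the path would run in one stage holds: the path has a single stage.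

How high is the barrier, then? The calculation gives a barrier of 18.2 kcal/mol at ωB97M-V/def2-TZVP//B3LYP-D3(BJ)/ma-def2-SVP (with p functions on hydrogen) in a conductor-like polarizable continuum model of acetonitrile, in electronic energy, above the complex of the two partners. The path itself carries a barrier of 10.1 kcal/mol at B3LYP-D3(BJ)/ma-def2-SVP (with p functions on hydrogen) in a conductor-like polarizable continuum model of acetonitrile, in electronic energy, above the complex of the two partners. The blind forecast of 20.0 kcal/mol for the barrier in electronic energy above the complex of the two partners at B3LYP-D3(BJ)/ma-def2-SVP (with p functions on hydrogen) in a conductor-like polarizable continuum model of acetonitrile proved 9.9 kcal/mol too high.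

What about N5-C9 and C9-Cl4 further along? Once 74% of the stretch of the path in which the bonds change lies behind, the electronic energy at B3LYP-D3(BJ)/ma-def2-SVP (with p functions on hydrogen) in a conductor-like polarizable continuum model of acetonitrile has come to 1.6 kcal/mol above the complex of the two partners; N5-C9 measures 1.94 Å (bond order 0.59), C9-Cl4 measures 2.84 Å (0.08). Yet the point at 74% of that stretch is not the path's end: its energy stands 28.1 kcal/mol above the minimum at the product end of the path. The step has a reaction energy of -26.5 kcal/mol at B3LYP-D3(BJ)/ma-def2-SVP (with p functions on hydrogen) in a conductor-like polarizable continuum model of acetonitrile, in electronic energy, between the minima at the two ends of the path. At this level and between these minima, the step is further downhill than the forecaster expected. On the same geometries the more reliable ωB97M-V/def2-TZVP gives this step a reaction energy of -19.4 kcal/mol.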